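`C[SiH:4](C)[C:2](c1ccncc1)=[O:7]`

Look at the left-hand structure with me. C2 is a carbonyl carbon: it carries O7 by a double bond, and it also carries a pyridine ring and Si4. Si4 bears two methyl groups and one hydrogen, and you will find these on both sides of the arrow. Here is the step as drawn: `C[SiH:4](C)[C:2](c1ccncc1)=[O:7]>>C[SiH:4](C)[O:7][C:2]c1ccncc1`. As drawn, from left to right, this step is a 1,2-shift of silicon from carbon to oxygen in an acylsilane. Compare the two sides and you can name the changes yourself. Si4-O7 forms, Si4-C2 breaks, and C2-O7 drops to a single bond. On the right, C2 is left bonded to O7 and the ring alone.

What would you guess from that alone? The forecaster reasoned that the step should be uphill, with a carbonyl double bond and a carbon-silicon bond traded for a strong silicon-oxygen bond and a divalent carbon. It reasoned that an uphill step would have a late transition state, with silicon already close to oxygen. The forecaster argued that silicon is strongly oxophilic and tolerates a bridging arrangement, so the silicon-oxygen bond should begin to form well before the carbon-silicon bond is truly broken. The forecaster expected a single stage over one transition state, with no intermediate on the way. It also guessed a figure for the barrier above the reactant.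

Now turn to the calculation. What follows is electronic energy at B3LYP-D3(BJ)/def2-SVP in the gas phase wherever nothing else is named, with each barrier counted from the minimum at the reactant end of the path. The bond orders are of Wiberg's kind, in the IAO basis and the charges are IAO charges.

Keep your eye on Si4 and its bonds to O7 and C2. 1% into the stretch of the path in which the bonds change, the electronic energy at B3LYP-D3(BJ)/def2-SVP in the gas phase stands at 26.8 kcal/mol above the minimum at the reactant end of the path; Si4-O7 is 2.23 Å long (bond order 0.10), Si4-C2 is 1.95 Å long (0.80).

Where does the transition state lie? The transition state comes at 35% of the stretch of the path in which the bonds change. Turning to the bonds at that point, the blind forecast that the transition state would be late does not hold: the two forming and breaking bonds have made 52% of their change in bond order at the transition state, on average: by that measure (under 40% early, over 60% late) it is central; where it lies on the way, in per cent of the stretch, is another measure.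

How high is the pass? The calculation gives a barrier of 30.3 kcal/mol in electronic energy above the minimum at the reactant end of the path at ωB97M-V/def2-TZVP//B3LYP-D3(BJ)/def2-SVP in the gas phase. Beside it stands a barrier of 37.2 kcal/mol in electronic energy above the minimum at the reactant end of the path at B3LYP-D3(BJ)/def2-SVP in the gas phase. The blind forecast of 30.0 kcal/mol for the barrier in electronic energy above the minimum at the reactant end of the path at B3LYP-D3(BJ)/def2-SVP in the gas phase was 7.2 kcal/mol too low.

Do the two bonds change at once or one after the other? Si4-O7 reaches half of its change at 29% of the stretch of the path in which the bonds change; Si4-C2 reaches half of its change at 39% of that stretch. The blind forecast that Si4-O7 would change before Si4-C2 along the path has the numbers leaning in its favour: they put Si4-O7 ahead, though not by enough on every measure for a firm call.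

And the shape of the whole profile? The forecast that the path would run in one stage holds: the path runs in one stage.

Now read Si4-O7 and Si4-C2 once more, near the close of the stretch. 98% into the stretch of the path in which the bonds change, the electronic energy at B3LYP-D3(BJ)/def2-SVP in the gas phase stands at 32.4 kcal/mol above the minimum at the reactant end of the path; Si4-O7 is 1.76 Å long (bond order 0.62), Si4-C2 is 2.46 Å long (0.10). The calculation puts the step at a 31.1 kcal/mol reaction energy in electronic energy between the minima at the two ends of the path at B3LYP-D3(BJ)/def2-SVP in the gas phase.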